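The diene `[CH:9]1=[CH:4]C2([CH:8]=[CH:5]1)CC2` carries a spiro three-membered ring, and the spiro carbon stands next to both diene ends, C4 and C8. In the aldehyde `CCOC[CH:3]=[O:2]`, the carbonyl carbon C3 bears a chain in which one methylene carbon separates C3 from the ether oxygen, and the ethoxy group stands on that methylene. The aldehyde of the other member, `COCC[CH:3]=[O:2]`, has two methylene carbons between C3 and the ether oxygen, and a methoxy group ends its chain. The two aldehydes are isomers, and the change lies within the chain on C3, on atoms that neither gain nor lose a bond. For the ethoxy member the reaction is drawn as `C1CC12[CH:4]=[CH:9][CH:5]=[CH:8]2.CCOC[CH:3]=[O:2]>>CCOC[C@@H:3]1[C@H:4]2C3(CC3)[C@H:8]([CH:5]=[CH:9]2)[O:2]1`. C4-C3 and C8-O2 form, C3-O2, C4-C9 and C5-C8 drop to single bonds, and C9-C5 rises to a double bond.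

What does this shift of the ether oxygen along the chain do to the barrier? Does the new bond at C3 differ between the members, or the new bond at O2? And where does each reaction end?

Here the level is ωB97M-V/def2-TZVP//B3LYP-D3(BJ)/def2-SVP in the gas phase, energies are told in electronic energy and a barrier is measured from the separated molecules, save where something else is named. In the calculation, from the methoxymethyl member to the ethoxy member the barrier in electronic energy above the separated molecules at ωB97M-V/def2-TZVP//B3LYP-D3(BJ)/def2-SVP in the gas phase goes down by 3.0 kcal/mol, from 23.7 kcal/mol to 20.7 kcal/mol.

Now the two transition states. The bond orders are of Wiberg's kind, in the IAO basis and the charges are IAO charges, at B3LYP-D3(BJ)/def2-SVP. The chain stands on C3. The bond to ask about next is C4-C3, and with it the charges on the reacting atoms. The two members are about the same in the C4-C3 distance, the charge on C4, the charge on C8, the charge on C3 and the charge on O2, all at the transition state. Then comes the other new bond. At O2, C8-O2 at the transition state of the methoxymethyl member, 2.05 Å, is shorter than that bond at the transition state of the ethoxy member, 2.09 Å. Which of the two new bonds has come further in each member? C4-C3 is further along than C8-O2 at the transition state of the methoxymethyl member, and at the transition state of the ethoxy member, C4-C3 is further along than C8-O2. As for the place of the saddle point on the path, the transition state is central in both members.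

On the product side, the reaction energy in electronic energy between the separate, relaxed molecules of the two sides at ωB97M-V/def2-TZVP//B3LYP-D3(BJ)/def2-SVP in the gas phase for the methoxymethyl member, -8.0 kcal/mol, is higher than that for the ethoxy member, -9.8 kcal/mol. Last comes the second pair of barriers: the barrier in electronic energy above the separated molecules at B3LYP-D3(BJ)/def2-SVP in the gas phase for the methoxymethyl member, 20.5 kcal/mol, is higher than that for the ethoxy member, 16.7 kcal/mol.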